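We begin at the board with the step itself: `[Rh+2:4]<-1<-2<-3<-4(<-[c]5(C)[c-]1([c]4([c]3(C)[c]52C)C)C)(<-[n:1]1c2n(C)c(=O)c(C(=O)NCC(=O)O)c(O)c2ccc1-c1cccn[cH:6]1)[O:3]C(C(C)(C)C)=[O:2]>>[Rh+2:4]<-1<-2<-3<-4<-5(<-[c]6([c]4(C)[c-]1(C)[c]3(C)[c]62C)C)([c:6]1c(cccn1)-c1ccc2c([n:1]51)n(c(c(c2O)C(=O)NCC(=O)O)=O)C)<-[O:3]=C(C(C)(C)C)[OH:2]`. In the drawing Rh4-C6 and H6-O2 form while C6-H6 breaks. The step is a carbon-hydrogen cleavage at rhodium in which a bound carboxylate takes the hydrogen. In the starting complex Rh4 holds pentamethylcyclopentadienyl and pivalate, and N1 of the fused ring system sits on the metal as well. Pivalate holds Rh4 through O3 alone, O2 stands free, and C6 lies on the pyridine ring beside its nitrogen. The source of the energies and geometries is the neural network potential OrbMol v2. The whole is a cation with one charge, taken without a counterion. Opening the carboxylate chelate comes before this step and is not in the barrier.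

The forecaster saw the drawing, the kind of step and a note on the starting form, and no number. It read the metal as a crowded, cationic, electron-poor centre, with O2 left free as an internal base strong enough to have proton transfer well developed at the saddle point. It judged the hydrogen on C6 relatively acidic, with C6 lying between the biaryl junction and the pyridine nitrogen, and it thought the electron-poor ring suited a concerted step even though it donated less to the metal in the early contact. The main penalty, it reasoned, was geometric: the pyridyl ring had to turn toward the metal while the bulky fused heterocycle, with its methylated lactam nitrogen beside N1, pressed against the methylated ring ligand, and it settled on a moderate barrier. For the end it weighed the strong metal-aryl bond in the five-membered metallacycle and a hydrogen bond from the new O2-H6 group to the pyridine nitrogen against ring strain and crowding, and it called the step close to thermoneutral and slightly downhill. At the saddle point it pictured Rh4-C6 nearly formed and C6-H6 clearly stretched, with the hydrogen roughly midway between C6 and O2.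

Now we turn to the calculation. OrbMol v2 approximates ωB97M-V/def2-TZVPD; a small network taught at this level on similar steps corrected the electronic energies. Zero-point energy is left out of the electronic energies, and a hydrogen moves in this step. The measure is gas-phase electronic energy, from the starting minimum. We find a climb of 6.5 kcal/mol to the saddle point. One starting conformer underlies the barrier. The guess for the barrier, 18.0 kcal/mol, ended up 11.5 kcal/mol too high. The end lies 18.9 kcal/mol below the start. The guess for end minus start, -1.0 kcal/mol, turned out 17.9 kcal/mol too high.

We follow the forming metal-carbon bond next. Rh4-C6 goes from 3.00 Å at the start to 2.23 Å in the transition structure and to 2.00 Å at the end. On Rh4-C6 at the transition state the forecaster offered 2.21 Å, which is 0.02 Å too short. Then we look at the hydrogen in flight. At the start C6-H6 is 1.08 Å, at the transition state 1.29 Å. The forecast of 1.35 Å for C6-H6 at the saddle proved 0.06 Å too long. At the transition state H6-O2 is 1.38 Å, at the end 0.98 Å, and the angle C6-H6-O2 is 159° at the transition state. Around the metal we write down the remaining coordinates. Rh4-O3 runs from 2.02 Å through 2.11 Å at the transition state to 2.17 Å. At the transition state the angle O3-Rh4-C6 comes to 96°. The angle N1-Rh4-C6 moves from 76° at the saddle to 78° at the end.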